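Let us put the step on the board and look at it for a while: `C1CC1[C:2]#[CH:3].C[BH:8]C>>C[B:8](C)/[CH:3]=[CH:2]/C1CC1`.

At first sight the forecaster thought that B8 and H8 would add across the triple bond in a single transition state over four centres. As drawn, from left to right, this step is a hydroboration of an alkyne by a free monomeric borane, boron and hydrogen adding to one side over four centres. Partner A is `[CH:3]#[C:2]C1CC1`, which bears C2 and C3, and partner B is `C[BH:8]C`, which bears H8 and B8.

Before we go on, let us walk round the drawing. Partner A ends in a triple bond: C3 carries one hydrogen, and C2 carries the cyclopropyl ring, which has three carbons. Partner B has two methyl groups on B8, and H8 is bonded to that same boron. Three drawn changes are on the board: the C3-B8 bond forms, the C2-H8 bond forms, and the B8-H8 bond breaks. The carbon-carbon triple bond of partner A appears as a double bond in the product, with boron on C3 and the new hydrogen on C2. So we have two bonds to make and one to lose, and the question is how far each has got at the top of the climb.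

The forecaster reasoned that the empty orbital on boron would engage the pi system at the outset. It reasoned that the carbon-boron bond would then be much more developed than the hydrogen transfer. The forecaster pictured B8 fairly close to C3 at the transition state, and it pictured H8 still far from C2. H8 was thought to have only begun to leave boron. The forecaster guessed a figure for each of the two forming bonds. It expected the forming carbon-boron bond to stay well stretched from its final length. The forecaster argued that the bent bonds of the cyclopropyl group would lower the barrier slightly. It argued that the two methyl groups on boron would raise the barrier a little. It guessed a single figure for the climb from the complex of the two partners. The forecaster concluded that the transition state would be early because the main bond changes would still be incomplete and the geometry would stay closer to the complex than to the product.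

Let us turn to the calculation and take the saddle point bond by bond.

We begin at boron, where the optimised structure has C3-B8 measuring 1.74 Å at the transition state. The forecast of 1.75 Å for C3-B8 was 0.01 Å too long, which counts as a hit. For scale, we can write beside it C3-B8 measuring 1.55 Å at the product end of the path.

Now we walk over to the other new bond, where we find C2-H8 measuring 1.85 Å at the transition state. On this distance, the forecast of 1.55 Å for C2-H8 was 0.30 Å too short. For comparison we note C2-H8 measuring 1.10 Å at the product end of the path.

The bond being given up opens the path with B8-H8 measuring 1.21 Å at the reactant end of the path, and next comes B8-H8 measuring 1.25 Å at the transition state.

Distances alone leave us short of a measure of how far each bond has come, so we need a second scale on the board. Charges are IAO charges and bond orders are Wiberg bond orders in the IAO basis, at B3LYP-D3(BJ)/def2-SVP. On this scale the computed saddle point carries a C3-B8 bond order of 0.60 at the transition state, a C2-H8 bond order of 0.12 and a B8-H8 bond order of 0.76. The old triple bond stands at a C3-C2 bond order of 2.24.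

How far along is each bond? C3-B8 has covered 53% of the way to its product bond order, and C2-H8 has covered 13% of the way to its product bond order. B8-H8 has covered 21% of the way to its product bond order. The three forming and breaking bonds have made 29% of their change in bond order on average. The blind forecast that the transition state would be early holds: this is an early transition state.

Two comparisons belong on the board next. At the transition state, C3-B8 is further along than C2-H8, and C3-B8 is further along than B8-H8 at the transition state. Along the path C3-B8 changes before C2-H8. The path has a single stage, with a synchronicity of 0.59 at the transition state.

What do the two partners offer each other? Between their frontier orbitals, the gap from the HOMO of partner A to the LUMO of partner B at B3LYP-D3(BJ)/def2-SVP, 6.1 eV, is smaller than the gap from the HOMO of partner B to the LUMO of partner A at B3LYP-D3(BJ)/def2-SVP, 9.2 eV.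

How much charge crosses between them at the top? Partner A has given up 0.26 e of charge at the transition state, and partner B has taken up 0.26 e of charge at the transition state. On boron itself we have a charge of 0.21 e on B8 at the reactant end of the path and next a charge of 0.02 e on B8 at the transition state.

Only the energies are left for the board, and we should fix their terms. The level is ωB97X-D/def2-TZVP//B3LYP-D3(BJ)/def2-SVP in the gas phase and the energies are given in electronic energy, unless something else is named; a barrier is counted from the complex of the two partners. The step as a whole comes out with a reaction energy of -47.5 kcal/mol in electronic energy between the minima at the two ends of the path at ωB97X-D/def2-TZVP//B3LYP-D3(BJ)/def2-SVP in the gas phase.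

Then the climb, the number we have been walking toward all along.

The barrier in electronic energy above the complex of the two partners in the gas phase, always with the saddle point and the minima on both sides as optimised at B3LYP-D3(BJ)/def2-SVP, comes to 5.0 kcal/mol at B3LYP-D3(BJ)/def2-SVP, 1.0 kcal/mol at PBE0-D3(BJ)/def2-TZVP, 6.6 kcal/mol at ωB97X-D/6-311+G(d,p), 3.7 kcal/mol at ωB97X-D/def2-SVP and 6.4 kcal/mol at ωB97X-D/def2-TZVP. The blind forecast of 7.0 kcal/mol for the barrier in electronic energy above the complex of the two partners at ωB97X-D/def2-TZVP//B3LYP-D3(BJ)/def2-SVP in the gas phase was 0.6 kcal/mol too high, which counts as a hit.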